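`CC[O:9][C@:2]1(CC(C)(C)C)[N:7]=[N:8]1`

Which bonds have to be made and broken? C2-N7 and C2-N8 break, and the drawing has no new bond between atoms that were apart: `CC[O:9][C@:2]1(CC(C)(C)C)[N:7]=[N:8]1>>CC[O:9][C:2]CC(C)(C)C.[N:7]#[N:8]`. The step drawn here, read from left to right, is a loss of dinitrogen from a diazirine to a carbene. What are you looking at on the left? A three-membered ring of C2, N7 and N8. What do you see at C2? Four bonds: two to the ring nitrogens, one to O9 of an ethoxy group, and one to a methylene carbon, which is in turn bonded to a carbon bearing three methyl groups. And at the nitrogens? N7 and N8 carry no substituent: each is bonded to C2 and to its ring partner, and N7-N8 is drawn as a double bond. What do you get on the right? Two molecules. One is dinitrogen, in which N7-N8 is drawn as a triple bond. The other is the carbene, in which C2 has two neighbours, O9 and the methylene carbon. The structures are the gas-phase ones throughout, and a solvent model is laid on them in single-point calculations; every barrier is taken from the reactant at its lowest located minimum; the level is B3LYP-D3(BJ)/def2-SVP throughout, and the kind of energy is electronic. This step's barrier is 26.7 kcal/mol in a conductor-like polarizable continuum model of acetonitrile and 27.0 kcal/mol in the SMD (solvation model based on density) continuum model of acetonitrile; that makes a shift of +0.3 kcal/mol. Across the 105 steps counted in this class, this change of model moves the barrier by +0.6 kcal/mol in the median; +0.1 kcal/mol to +1.0 kcal/mol covers eight of ten steps; this step is one of the counted; it lies within that span. With a further step of the class in view, add 0.6 kcal/mol to the value in the conductor-like model of acetonitrile, and the result estimates that step's barrier in the SMD model of acetonitrile; that estimate has a margin of 0.5 kcal/mol (so far does the span reach from its median); what the margin covers is the shift's spread among the counted steps, not a model's error; with 0.5 kcal/mol of margin on 0.6 kcal/mol, eight cases of ten share the sign of the shift, while its size runs from +0.1 kcal/mol to +1.0 kcal/mol. On the present step 26.7 kcal/mol plus 0.6 kcal/mol comes out at 27.3 kcal/mol; the calculation in the SMD model of acetonitrile gives 27.0 kcal/mol; the two lie 0.3 kcal/mol apart, inside the margin; the barrier in the conductor-like model of acetonitrile, left as it is, lies just as far from the value computed in the SMD model of acetonitrile, 0.3 kcal/mol.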